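How high is the barrier when a manganese hydride meets a plain ketone? Here is the step, a manganese pincer hydride and a dialkyl ketone carrying a methoxyphenyl group at the end of one chain and a styryl group at the end of the other: `COc1ccc(CC[C:5](CC/C=C/c2ccccc2)=[O:7])cc1.[MnH:4]<-1<-2(<-[C-]#[O+])(<-[C-]#[O+])<-[P](C(C)C)(CC[NH:3]1CC[P:6]2(C(C)C)C(C)C)C(C)C>>COc1ccc(CC[C@H:5](CC/C=C/c2ccccc2)[O-:7])cc1.[Mn+:4]<-1<-2(<-[C-]#[O+])(<-[C-]#[O+])<-[P](CC[NH:3]2CC[P:6]1(C(C)C)C(C)C)(C(C)C)C(C)C`.

As drawn, the step is a hydride transfer from manganese to a carbonyl carbon, which gives an ion pair. On the metal side the hydrogen to watch is H4, bonded to Mn4, and on the ketone side the target is C5, double-bonded to O7. In the drawing C5-H4 forms, and Mn4-H4 breaks. Both geometries and energies were taken from OrbMol v2 (a neural network potential). In the starting complex Mn4 holds two carbon monoxide ligands and an amine pincer with two diisopropylphosphino arms. At the start the two drawn molecules make up one complex. H3 stays on N3, and at the end it holds O7 in an ion pair, and its own move was not followed. The complex was taken as a singlet at all three points.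

The forecaster had the drawing, the kind of step, the method and a note on the starting form, but no number. The forecaster judged the metal electron-rich, with the phosphine arms and the central amine pushing density onto Mn4 and the carbon monoxide ligands only partly offsetting this, and it expected H4 to be fairly nucleophilic. It took the ketone at C5, with two plain alkyl chains, for a middling electrophile and expected the remote aromatic and styryl groups to matter little. It reasoned that H3 would hydrogen-bond to O7, polarise the carbonyl as the hydride moved and then hold the developing alkoxide beside the cationic metal fragment. It judged that pulling charges apart in the gas phase was costly but that this tight contact recovered much of the cost, which led it to expect a modest barrier and an uphill product with a basic alkoxide left unquenched. It reasoned that an uphill step put the saddle point somewhat late, with Mn4-H4 well stretched and C5-H4 still long against the final bond.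

Now the calculation. OrbMol v2 was fitted to ωB97M-V/def2-TZVPD, and a small network taught at that level on like steps corrected its electronic energies. The electronic energies hold no zero-point energy, and a hydrogen moves in this step. Gas-phase electronic energy is meant, counted from the starting form. The hydride transfer has a 14.6 kcal/mol barrier. One conformer and arrangement of the partners was followed, and a lower one is not ruled out. On the barrier the forecaster named 14.0 kcal/mol, which is 0.6 kcal/mol too low. Counted from the start, the final form is 11.9 kcal/mol higher. For the end minus the start the guess came to 7.0 kcal/mol, 4.9 kcal/mol too low. The final form then sits behind a return barrier of 2.7 kcal/mol. One barrier of the step, forward or back, lies near the method's error.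

Next, the geometry of the moving hydrogen. At the saddle point C5-H4 is 1.60 Å. The guess for C5-H4 in the transition state, 1.52 Å, ended up 0.08 Å too short. At the saddle point Mn4-H4 is 1.72 Å. For Mn4-H4 in the transition state the forecast stood at 1.75 Å, 0.03 Å too long. The angle Mn4-H4-C5 measures 149° at the transition state. Around it, at the transition state O7···H3 stands at 2.20 Å, and N3-H3 measures 1.02 Å at the saddle point. O7-C5 reads 1.25 Å in the transition structure. Mn4-N3 is 2.14 Å at the saddle point, and Mn4-P6 is 2.32 Å in the transition state. At the end H4 still bridges to Mn4, a contact that is not drawn. Bond lengths at the start and the end are left out, as too few were checked.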